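Bonds to account for in `FC(F)(F)[C:3]1=[C:9](c2ccncc2)[C@H:8]2CC[C@@H:1]1[C:5]2=[O:7]>>[O+:7]#[C-:5].FC(F)(F)[C:3]1=[CH:1]CC[CH:8]=[C:9]1c1ccncc1`: C8-C5 and C1-C5 break, and no new pair of atoms gets a bond, which sends C5 off with O7 as carbon monoxide. The starting molecule is a ketone whose carbonyl carbon C5 is double-bonded to O7 and has C1 and C8 as its two carbon neighbours. C1 and C8 each carry one hydrogen. They are linked in two other ways: through a chain of two methylene groups, and through C3 and C9, which are joined by a double bond. C3 is bonded to C1 and bears a trifluoromethyl group. C9 is bonded to C8 and bears a pyridine ring, attached through the carbon opposite the ring nitrogen. The carbon-oxygen bond goes from double as drawn in the ketone to triple as drawn in carbon monoxide. In the carbon frame left behind, C8-C9 rises to a double bond, C3-C1 rises to a double bond and C9-C3 drops to a single bond. C1 and C8 now each bear a double bond where the link to C5 was. The frame is a diene with a ring of six carbon atoms.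

As drawn, this reaction is a cheletropic loss of carbon monoxide from a cyclic ketone to a diene; a card (a summary in numbers, counted over reactions of one class) of that class is counted over 53 such reactions that we have computed ourselves; without exception they start from a norborn-2-en-7-one with hydrogen or a methoxy, methoxycarbonyl, methyl, phenyl or trifluoromethyl group on a double-bond carbon of the ring; their size: 14 to 20 non-hydrogen atoms in all. The card's reactions differ from one another in the group on the other double-bond carbon. The level is ωB97M-V/def2-TZVP//B3LYP-D3(BJ)/def2-SVP in the gas phase, the energies are electronic, and a barrier counts from the minimum at the reactant end of the path. 37.9 kcal/mol is the card's median barrier, and 36.0 kcal/mol to 39.9 kcal/mol holds eight of ten of its barriers. On its own members, one left out at a time, the card's estimate errs by 1.2 kcal/mol on the mean and stays within two kcal/mol for 81% of them. The card's estimate for this reaction, made without it, comes to 37.9 kcal/mol. This reaction's barrier from the calculation itself is 37.3 kcal/mol. This reaction's barrier falls inside the span of eight of ten of the card's barriers. The estimate stands 0.6 kcal/mol too high, which is smaller than the 1.2 kcal/mol that the card errs by on the mean. For the two breaking bonds the card keeps two counts: one of the shorter and one of the longer in each reaction; at the saddle point, eight of ten of the card's reactions show the shorter breaking bond (C8-C5 here) at 2.03 Å to 2.10 Å; estimate 2.07 Å, calculation 2.08 Å; eight of ten of the card's reactions show the longer breaking bond (C1-C5 here) at 2.11 Å to 2.23 Å; estimate 2.14 Å, calculation 2.13 Å.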